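Which bonds have to be made and broken in `O[CH:1]=[CH2:5].C[N:8](C)[C:6]#N>>C[N:8](C)[CH:1](O)[CH2:5][C:6]#N`? Reading the labels across the arrow, C6-C5 forms, N8-C1 forms and N8-C6 breaks, and C1-C5 drops to a single bond. That is the whole list of changes, and it has to be checked against the drawn atoms before anything else is asked. In `O[CH:1]=[CH2:5]` C1 carries the hydroxyl group and is doubly bonded to C5, the methylene end. In `C[N:8](C)[C:6]#N` N8 carries two methyl groups and is joined to C6, the carbon of the cyano group. In `C[N:8](C)[CH:1](O)[CH2:5][C:6]#N` N8 stands on C1, next to the hydroxyl group, and C6 stands on C5 with its cyano nitrogen still attached. So the cyano group passes from N8 to C5, and N8 with its two methyl groups arrives on C1. At the transition state, the calculation has C1, C5, C6 and N8 as a ring of four atoms.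

A drawing says what changes and leaves open how it goes. Three things have to be known. How high is the barrier? Where along the path does the transition state lie? And do the bonds change together or one after the other?

For any number here to mean something, its terms have to be fixed. Throughout, energies are given in electronic energy at B3LYP-D3(BJ)/def2-SVP in the gas phase, unless something else is named, and a barrier is counted from the complex of the two partners, and the bond orders are of Wiberg's kind, in the IAO basis.

A careful reader starts with where the atoms stand, and the three bonds that form or break come next, each with its length and order. 1% into the stretch of the path in which the bonds change, the electronic energy at B3LYP-D3(BJ)/def2-SVP in the gas phase stands at 25.6 kcal/mol above the complex of the two partners; C6-C5 is 2.38 Å long (bond order 0.06), N8-C1 is 2.53 Å long (0.02), N8-C6 is 1.35 Å long (1.13).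

Now the height, the quantity worth asking for at two levels of theory. The climb to the saddle point comes out as a 53.2 kcal/mol barrier in electronic energy above the complex of the two partners at B3LYP-D3(BJ)/def2-SVP in the gas phase. Beside it stands a 57.2 kcal/mol barrier in electronic energy above the complex of the two partners at ωB97M-V/def2-TZVP//B3LYP-D3(BJ)/def2-SVP in the gas phase.

With the height in hand, the position is the next thing to pin down: how much of the bond change lies on each side of the saddle point? The transition state lies at 41% of the stretch of the path in which the bonds change. Judged by how far the bond changes have come, the transition state is central.

Position alone leaves the sequence open, and the sequence is the third question. Is there a break on the path between one bond change and the next? Along the path the bonds change in one stage. Within that stage, which bond moves on ahead? Along the path N8-C1 lags behind C6-C5, and along the path C6-C5 changes before N8-C6. At the saddle point itself, which of the bonds has come the furthest? At the transition state, C6-C5 is further along than N8-C1, and at the transition state, N8-C6 is less advanced than C6-C5. And the two bonds at N8? At the transition state, N8-C1 and N8-C6 are about equally far along. Can each bond's progress be given a place of its own on the stretch? C6-C5 reaches half of its change at 32% of the stretch of the path in which the bonds change, N8-C1 reaches half of its change at 50% of that stretch, and N8-C6 reaches half of its change at 58% of that stretch.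

What stands on the other side of the saddle point? The same three bonds are the ones to read, now toward the close of the stretch. 98% into the stretch of the path in which the bonds change, the electronic energy at B3LYP-D3(BJ)/def2-SVP in the gas phase stands at 7.7 kcal/mol above the complex of the two partners; C6-C5 is 1.48 Å long (bond order 1.03), N8-C1 is 1.49 Å long (0.94), N8-C6 is 2.19 Å long (0.10). The point at 98% of that stretch is not the path's end: its energy stands 20.4 kcal/mol above the minimum at the product end of the path. The step as a whole has a -12.7 kcal/mol reaction energy in electronic energy between the minima at the two ends of the path at B3LYP-D3(BJ)/def2-SVP in the gas phase.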